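In `[CH:9]#[N+:4][O-:8].COc1ccc(C[C:7]#[CH:2])cc1>>COc1ccc(C[c:7]2[o:8][n:4][cH:9][cH:2]2)cc1` two bonds have to be made, C9-C2 and O8-C7, and none has to be broken outright. As drawn, from left to right, this step is a 1,3-dipolar cycloaddition of a nitrile oxide to an alkyne. The nitrile oxide is a chain of three heavy atoms: C9 is joined to N4 by a triple bond, and N4 is joined to O8 by a single bond. N4 carries a formal positive charge and O8 a formal negative charge, while the molecule as a whole is neutral. C9 bears one hydrogen and no other substituent, and O8 bears nothing beyond N4, so the parent nitrile oxide brings no group of its own to either end of the chain. The alkyne has a triple bond between C2 and C7, and the two carbons differ. C2 is the terminal carbon and bears one hydrogen. C7 bears a methylene group, which links it to a benzene ring, and that ring carries a methoxy group para to the methylene. The methylene group, the benzene ring and the methoxy group lie outside the list of changing bonds. The two ends of the chain, C9 and O8, meet the two carbons of the alkyne in one definite pairing: C9 is bonded to the hydrogen-bearing C2, and O8 is bonded to the substituted C7. C9-N4 and C2-C7 are both drawn as triple bonds in the reactants, and both stand as double bonds in a Kekulé drawing of the product. The product holds a new five-membered isoxazole ring, with the methylene group on C7, next to O8, and one hydrogen each on C2 and C9.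
Counted from the separated molecules; in this class two molecules meet at the saddle point; all at B3LYP-D3(BJ)/def2-SVP, geometries and harmonic frequencies too, as ideal gases at 298.15 K and 1 atm each. From electronic to Gibbs free energy a barrier adds three changes: zero-point energy, thermal enthalpy, and entropy times minus the temperature. In electronic energy 11.1 kcal/mol, in free energy 21.8 kcal/mol: this reaction's correction comes to +10.7 kcal/mol. The entropy term alone comes to +10.4 kcal/mol: at the saddle point two molecules move as one unit, and free motion has turned into vibration. In the 118 reactions counted for this class the median correction is +13.4 kcal/mol, four in five from +11.8 kcal/mol to +15.2 kcal/mol; here it lies under that range. A margin of 1.8 kcal/mol around the electronic barrier plus 13.4 kcal/mol took in at least four in five of these reactions: keep it for a further reaction. 11.1 kcal/mol plus 13.4 kcal/mol makes 24.5 kcal/mol; computed: 21.8 kcal/mol; the gap, 2.7 kcal/mol, lies outside the margin.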